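As drawn in `N[NH:4][CH3:1].N/[CH:5]=[CH:3]/O>>N[N:4]=[CH2:1].N[CH2:5][CH2:3]O`, one molecule is methylhydrazine: N4 carries H4, an amino group and the methyl carbon C1, which holds H1. The other is an alkene drawn trans, with an amino group on C5 and a hydroxyl group on C3.

The steps classed with this one are steps that start from two molecules, taken from a public data set and computed anew; they share one pattern of bonds with it: two carbon-hydrogen bonds form, a carbon-hydrogen bond breaks, a hydrogen-nitrogen bond breaks, a carbon-nitrogen single bond becomes a double bond and a carbon-carbon double bond becomes a single bond. Of a structure only the changing bonds, and which of them have an atom in common, decide on membership; 10 non-hydrogen atoms is the largest member's size.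

Notes on the pairing: both hydrogens that change partners end up on the alkene carbons. The methyl carbon gives its hydrogen to the hydroxyl-bearing carbon: C1-H1 breaks and H1-C3 forms. The nitrogen gives its hydrogen to the amino-bearing carbon: N4-H4 breaks and H4-C5 forms. C1-N4 rises to a double bond, and C3-C5 drops to a single bond. At the saddle point the reacting atoms form a ring of six atoms: C1, H1, C3, C5, H4 and N4. New in the products: `[CH2:1]=[N:4]N` has the carbon-nitrogen double bond, with C1 as a methylene end and N4 bearing the amino group alone; `N[CH2:5][CH2:3]O` is an amino alcohol, with C5 now bearing the former H4 beside its amino group and C3 bearing the former H1 beside its hydroxyl group.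

Measured from the separated molecules, the two barriers share one level, B3LYP-D3(BJ)/def2-SVP in the gas phase, which also gave geometries and harmonic frequencies; in this class two molecules meet at the saddle point. Vibrations keep half a quantum each even at absolute zero: the zero-point energy; its change on the way to the saddle point goes into the barrier. The electronic barrier of this step, 40.0 kcal/mol, becomes 36.6 kcal/mol with zero-point energy: the correction amounts to -3.4 kcal/mol. Four in five of 51 counted steps of the class show a correction from -3.7 kcal/mol to -2.8 kcal/mol, median -3.2 kcal/mol; this step's correction lies inside that range. On a further step of the class take 3.2 kcal/mol off the electronic barrier and keep a margin of 0.5 kcal/mol: that held in at least four of five counted steps. Here: 40.0 kcal/mol less 3.2 kcal/mol leaves 36.8 kcal/mol, against 36.6 kcal/mol computed: 0.2 kcal/mol apart, inside the margin. This step's electronic barrier is better taken from ωB97M-V/def2-TZVP, which on the same geometries gives 50.6 kcal/mol.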